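I start where a synthetic chemist starts, with the drawing, at the reactant end of the path, where every bond still stands as drawn. The step in question is `O=[C:4]1[CH2:5][CH:1]=[C:3]1C(F)F>>O=[C:4]=[C:3](C(F)F)[CH:1]=[CH2:5]`.

On the left is a small ring of four carbons: C4, C5, C1 and C3. C4 is the carbonyl carbon, and it carries the oxygen. C5 is a methylene. C1 carries one hydrogen and is joined to C3 by the ring's double bond. C3 is the carbon that holds the difluoromethyl group, and it is also bonded to C4, which closes the ring. On the right of the arrow the ring is gone and an open chain stands in its place. C4 now has double bonds on both sides, one to the oxygen and one to C3. C3 still holds the difluoromethyl group and is bonded to C1, and C1 ends the chain with a double bond to the methylene C5.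

The step drawn here, read from left to right, is an electrocyclic ring opening of a cyclobutenone to a vinylketene.

The drawing tells me what has to happen to the bonds. C4-C5 breaks, and it is the one bond lost. No new bond forms between atoms that were apart. C4-C3 rises to a double bond. C1-C5 rises to a double bond. C3-C1 drops to a single bond.

That leaves plain questions, the kind I ask of any step I might want to use. Does the path stop anywhere, at an intermediate? Where along the path does the transition state lie? How long is C4-C5 at that point? How high is the barrier, and what is the energy balance between the ring and the open chain?

Now for the energies. What follows is electronic energy at B3LYP-D3(BJ)/def2-SVP in the gas phase wherever nothing else is named, with each barrier counted from the minimum at the reactant end of the path. The bond orders are of Wiberg's kind, in the IAO basis.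

The bond to keep an eye on is C4-C5, the link between the carbonyl carbon and the methylene. At 25% of the stretch of the path in which the bonds change the electronic energy at B3LYP-D3(BJ)/def2-SVP in the gas phase is 16.2 kcal/mol above the minimum at the reactant end of the path, with C4-C5 at 1.85 Å (bond order 0.75).

Does anything interrupt the climb? The path has a single stage.

Next comes the top of the climb, and the place it occupies. The transition state comes at 53% of the stretch of the path in which the bonds change. Here I look at the breaking bond again. At 53% of the stretch of the path in which the bonds change the electronic energy at B3LYP-D3(BJ)/def2-SVP in the gas phase is 25.2 kcal/mol above the minimum at the reactant end of the path, with C4-C5 at 2.08 Å (bond order 0.46). For the same bond, C4-C5 is half changed at 50% of the stretch of the path in which the bonds change. Judged by how far the bond changes have come, the transition state is central.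

The price of opening this ring is a barrier in electronic energy above the minimum at the reactant end of the path at B3LYP-D3(BJ)/def2-SVP in the gas phase that comes to 25.2 kcal/mol. Beside it stands a barrier in electronic energy above the minimum at the reactant end of the path at ωB97M-V/def2-TZVP//B3LYP-D3(BJ)/def2-SVP in the gas phase that comes to 28.1 kcal/mol.

Then I look once more at C4-C5, on the far side of the transition state, where the carbonyl carbon and the methylene stand apart. At 97% of the stretch of the path in which the bonds change the electronic energy at B3LYP-D3(BJ)/def2-SVP in the gas phase is 10.0 kcal/mol above the minimum at the reactant end of the path, with C4-C5 at 2.44 Å (bond order 0.11). At 97% of that stretch the path is not yet at its end: the energy there lies 13.8 kcal/mol above the minimum at the product end of the path. The ring and the open chain differ by a reaction energy of -3.8 kcal/mol in electronic energy between the minima at the two ends of the path at B3LYP-D3(BJ)/def2-SVP in the gas phase.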